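We start at the reactant end of the path, before any bond has started to change. Two molecules are present there: the alkene `C[C:1](CO)=[CH2:10]` and the peracid `Fc1c(F)c(F)c([C:7](=[O:4])[O:2][OH:3])c(F)c1F`. The step as drawn reads `C[C:1](CO)=[CH2:10].Fc1c(F)c(F)c([C:7](=[O:4])[O:2][OH:3])c(F)c1F>>C[C@:1]1(CO)[CH2:10][O:3]1.Fc1c(F)c(F)c([C:7]([OH:4])=[O:2])c(F)c1F`. The step drawn here, read from left to right, is an epoxidation of an alkene by a peracid (the Prilezhaev reaction).

Take the alkene. Its double bond joins C1 and C10. C10 is a bare methylene end, carrying two hydrogens and no other group. C1 is the substituted end: it carries a methyl group and a hydroxymethyl group, and neither of these groups changes anywhere in the drawn step. The hydroxyl oxygen stands one carbon away from C1 and still has its hydrogen on the product side.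

Now the peracid. C7 is the carbon of its carbonyl group, double-bonded to O4 and single-bonded to O2. O2 is joined to O3, and O3 carries H3, which gives the chain of the peracid group. C7 also carries a benzene ring with a fluorine on each of the five other ring carbons, and two of those fluorines sit on the ring carbons next to the one that bears C7. That ring also comes through the step as drawn with all its bonds in place.

What has to happen can be read from the two sides. O3 is the atom that goes over to the alkene. C10-O3 forms. C1-O3 forms. C10-C1 drops to a single bond. O3-O2 breaks. The alkene has then become `C[C@:1]1(CO)[CH2:10][O:3]1`, an epoxide, with a three-membered ring of two carbons and one oxygen. In this product C1 is drawn as a stereocentre, bearing the methyl group, the hydroxymethyl group and the two ring atoms.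

H3 moves as well, within the peracid. O3-H3 breaks. H3-O4 forms. O2-C7 rises to a double bond. C7-O4 drops to a single bond. What remains is the carboxylic acid `[O:2]=[C:7]([OH:4])c1c(F)c(F)c(F)c(F)c1F`, in which O4 carries the hydrogen and O2 is the carbonyl oxygen. Three bonds form and two break in the same step, and three others change their order.

How far a bond has come means the share that it has made of its change in Wiberg bond order between the path's two ends; energies are electronic, at B3LYP-D3(BJ)/def2-SVP, in the gas phase, counted from the complex of the two partners. The barrier comes to 14.8 kcal/mol, the reaction energy to -62.2 kcal/mol. The saddle point has C10-O3 at 2.07 Å (bond order 0.31), C1-O3 at 2.27 Å (bond order 0.19), H3-O4 at 1.69 Å (bond order 0.13), O3-H3 at 1.00 Å (bond order 0.73) and O3-O2 at 1.81 Å (bond order 0.53). On the mean the several forming and breaking bonds have come 23% of their way at the saddle point; the 120 steps of its class computed alike show a median of 28%, eight of ten between 23% and 32%: this step lies at the lower edge of that span, within a point of its end. Cut in two at their median reaction energy, -52.6 kcal/mol, these steps part so: the more downhill half has its saddle points at a median of 27%, the other half at 29%: in this class the bonds have come less far at the saddle points of the more downhill steps; this step is of the more downhill half. Three classes computed alike, in the order of their median reaction energies, each with that median and with the median of how far the bonds have come at its saddle points: this step's own class, 120 steps: -52.6 kcal/mol, 28%; 434 steps of the kind a 1,3-dipolar cycloaddition of an azide to an alkene: -21.0 kcal/mol, 35%; 67 steps of the kind a [1,7]-sigmatropic hydrogen shift: -3.7 kcal/mol, 49%. A next step of this step's class has 5 points to allow for around the class's median: eight of ten or more of its steps keep within that; less far the more downhill that next step is.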